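On the left of `C[C@@H:9]1[CH:2]=[C:7](C2CC2)[CH2:6][C:8](=O)[O:3]1>>C/[CH:9]=[CH:2]\[C:7](C1CC1)=[CH2:6].O=[C:8]=[O:3]` stands a six-membered ring with a methyl group on C9 and a cyclopropyl group on C7. C9 also carries the ring oxygen O3, which is bonded to the carbonyl carbon C8. C6 is a plain methylene between C8 and C7, and C7 is joined by a double bond to C2, which in turn is bonded to C9. The methyl group thus stands on a carbon that parts with its oxygen, and the cyclopropyl group on an inner carbon of the diene on the right.

The step drawn here, read from left to right, is a retro-hetero-Diels-Alder loss of carbon dioxide from a 3,6-dihydro-2-pyranone to a diene.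

Two bonds break in this step, C6-C8 and C9-O3. C6-C7 rises to a double bond, and so does C2-C9, while C7-C2 drops to a single bond. O3-C8 rises to a double bond in the carbon dioxide that leaves.

The saddle point and the minima on both sides were optimised at B3LYP-D3(BJ)/def2-SVP in the gas phase, and every other level here is a single point on those geometries. How high does the saddle point stand above the ring compound? What figure does each single point give for that climb? And how far does each figure stand from the one at the level of the geometry?

Unless something else is named, an energy here is an electronic energy at B3LYP-D3(BJ)/def2-SVP in the gas phase, and a barrier is counted from the reactant at its lowest located minimum. To open the ring and send off carbon dioxide, the molecule has to pass a 38.5 kcal/mol barrier in electronic energy above the reactant at its lowest located minimum at B3LYP-D3(BJ)/def2-SVP in the gas phase.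

Now the same saddle point at the other levels. The first single point gives a 35.7 kcal/mol barrier in electronic energy above the reactant at its lowest located minimum at B3LYP-D3(BJ)/def2-TZVP//B3LYP-D3(BJ)/def2-SVP in the gas phase. The second brings a 47.6 kcal/mol barrier in electronic energy above the reactant at its lowest located minimum at M06-2X/6-31G(d)//B3LYP-D3(BJ)/def2-SVP in the gas phase. The third comes to a 45.8 kcal/mol barrier in electronic energy above the reactant at its lowest located minimum at M06-2X/def2-TZVP//B3LYP-D3(BJ)/def2-SVP in the gas phase.

Then the other end of the step, where the open-chain diene and carbon dioxide stand as separate molecules. The calculation assigns the step an 8.0 kcal/mol reaction energy in electronic energy between the separate, relaxed molecules of the two sides at B3LYP-D3(BJ)/def2-SVP in the gas phase. The first single point has a 1.7 kcal/mol reaction energy in electronic energy between the separate, relaxed molecules of the two sides at B3LYP-D3(BJ)/def2-TZVP//B3LYP-D3(BJ)/def2-SVP in the gas phase. The second has a 13.7 kcal/mol reaction energy in electronic energy between the separate, relaxed molecules of the two sides at M06-2X/6-31G(d)//B3LYP-D3(BJ)/def2-SVP in the gas phase. The third has a 7.6 kcal/mol reaction energy in electronic energy between the separate, relaxed molecules of the two sides at M06-2X/def2-TZVP//B3LYP-D3(BJ)/def2-SVP in the gas phase.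

Back to the saddle point, and to the shift that each single point brings to its barrier. For the first, going from B3LYP-D3(BJ)/def2-SVP to B3LYP-D3(BJ)/def2-TZVP//B3LYP-D3(BJ)/def2-SVP, in electronic energy in the gas phase, lowers the barrier, counted from the reactant at its lowest located minimum, by 2.8 kcal/mol. For the second, going from B3LYP-D3(BJ)/def2-SVP to M06-2X/6-31G(d)//B3LYP-D3(BJ)/def2-SVP, in electronic energy in the gas phase, raises the barrier, counted from the reactant at its lowest located minimum, by 9.1 kcal/mol. For the third, going from B3LYP-D3(BJ)/def2-SVP to M06-2X/def2-TZVP//B3LYP-D3(BJ)/def2-SVP, in electronic energy in the gas phase, raises the barrier, counted from the reactant at its lowest located minimum, by 7.2 kcal/mol.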